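`[CH3:7][OH:8].C/[CH:9]=[N:3]/c1ccc(F)cc1`

What has to happen to the bonds H7-C7, O8-H8, H7-C9 and H8-N3 in `[CH3:7][OH:8].C/[CH:9]=[N:3]/c1ccc(F)cc1>>[CH2:7]=[O:8].C[CH2:9][NH:3]c1ccc(F)cc1`?

The step drawn here, read from left to right, is an uncatalysed transfer of two hydrogens from an alcohol to an imine.

Take the alcohol, methanol, on the left. Its carbon C7 carries H7 and two further hydrogens, and its oxygen O8 carries H8. The imine has a double bond between C9 and N3. C9 carries a methyl group and one hydrogen, while N3 carries a phenyl ring with a fluorine para to the nitrogen.

H7-C7 breaks, and H7 passes from C7 to C9, where H7-C9 forms. O8-H8 breaks, and H8 passes from O8 to N3, where H8-N3 forms. C7-O8 rises to a double bond, which gives formaldehyde, with C7 left holding two hydrogens. C9-N3 drops to a single bond. In the amine on the right, C9 and the methyl group make up an ethyl group on N3, and that nitrogen also bears H8 and the fluorinated ring.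

Barriers are heights above the separated molecules; the structures are the gas-phase ones throughout, and a solvent model is laid on them in single-point calculations; barriers are told in electronic energy, at B3LYP-D3(BJ)/def2-SVP.

In the gas phase this step's barrier is 18.5 kcal/mol; in a conductor-like polarizable continuum model of toluene it is 19.5 kcal/mol; that makes a shift of +1.0 kcal/mol.

Across the 167 steps counted in this class, eight of ten shifts lie from +0.4 kcal/mol to +1.1 kcal/mol, around a median of +0.8 kcal/mol; this step belongs to those counted and lies within that span.

Turning to a further step of this class, the estimate of the barrier in the conductor-like model of toluene is the value in the gas phase plus 0.8 kcal/mol, the margin being 0.4 kcal/mol, the span's greatest distance from the median; what the margin covers is the shift's spread among the counted steps, not a model's error.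

Carried out on this step, the rule gives 18.5 kcal/mol plus 0.8 kcal/mol, that is 19.3 kcal/mol, while the conductor-like model of toluene gives 19.5 kcal/mol; the two lie 0.2 kcal/mol apart, inside the margin; without the 0.8 kcal/mol of the rule the gap is 1.0 kcal/mol. This step's gas-phase barrier is better taken from ωB97M-V/def2-TZVP, which on the same geometries gives 29.7 kcal/mol.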